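Student: When these two molecules join into a ring, what happens to the bonds along the way, and how high is the climb?

Let us start with what the drawings show. The diazo compound is `COC(=O)[C:2](C#N)=[N+:9]=[N-:1]`. Its carbon C2 bears a methyl ester group and a cyano group, and it is doubly bonded to N9, which carries a formal positive charge. N9 is in turn bonded to the terminal nitrogen N1, which carries the formal negative charge. The other partner is `O=C[CH:6]=[CH2:4]`. Here C4 is the free methylene end of the alkene, and C6 is the alkene carbon that holds the aldehyde group.

The product is `COC(=O)[C@:2]1(C#N)[N:9]=[N:1][CH2:4][C@@H:6]1C=O`. Reading it against the reactants tells us what must happen. C2-C6 forms and N1-C4 forms, so two new bonds close a ring made of C2, N9, N1, C4 and C6. C2-N9 drops to a single bond, and C6-C4 drops to a single bond as well. In the product C2 still holds its ester and cyano groups and C6 still holds its aldehyde, so the two substituted carbons end up as neighbours, while the unsubstituted C4 is joined to nitrogen. At the transition state the reacting atoms form a ring of five atoms.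

That leaves several things open. Where do the atoms stand, and what is the energy, near the start of the stretch in which the bonds change? Where on that stretch does the transition state lie? How high is it? Does the change run in one go or in separate phases? And what does the ring look like near the end?

Two conventions are needed on the way. For the energies: unless something else is named, an energy here is an electronic energy at B3LYP-D3(BJ)/def2-SVP in the gas phase, and a barrier is counted from the complex of the two partners. For the bonding: charges are IAO charges and bond orders are Wiberg bond orders in the IAO basis.

Look at the two gaps that have to close, between C2 and C6 and between N1 and C4. In the calculation, at 4% of the stretch of the path in which the bonds change the electronic energy at B3LYP-D3(BJ)/def2-SVP in the gas phase is 8.2 kcal/mol above the complex of the two partners, with C2-C6 at 2.73 Å (bond order 0.04), N1-C4 at 2.45 Å (0.08).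

Next, the top of the path. According to the computed path, the transition state comes at 47% of the stretch of the path in which the bonds change, and judged by how far the bond changes have come, the transition state is central. The height of that saddle point is a barrier in electronic energy above the complex of the two partners at B3LYP-D3(BJ)/def2-SVP in the gas phase that comes to 20.4 kcal/mol. A single-point energy on the same geometries yields a barrier in electronic energy above the complex of the two partners at ωB97M-V/def2-TZVP//B3LYP-D3(BJ)/def2-SVP in the gas phase that comes to 23.6 kcal/mol.

How is the change spread over the path? Along the path the bonds change in one stage. For each new bond the calculation also marks a midpoint: N1-C4 reaches half of its change at 48% of the stretch of the path in which the bonds change, and C2-C6 reaches half of its change at 62% of that stretch.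

Finally, turn to the far side of the saddle point and look again at the same two contacts, now within the closing ring. There, at 97% of the stretch of the path in which the bonds change the electronic energy at B3LYP-D3(BJ)/def2-SVP in the gas phase is 4.2 kcal/mol below the complex of the two partners, with C2-C6 at 1.75 Å (bond order 0.83), N1-C4 at 1.50 Å (0.98).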